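Before trusting any story about these four additions, look at what stands on the reacting atoms. The reaction as drawn for the ethyl member is `CC[C:3]1=[CH:9][CH:1]=[CH:8]C1.FC(F)C[CH:6]=[O:5]>>CC[C@@:3]12C[C@@H:8]([CH:1]=[CH:9]1)[C@@H:6](CC(F)F)[O:5]2`. The diene ring has five atoms: C3, C9, C1 and C8, plus a methylene carbon that links C8 back to C3. C3 carries the group that varies and is doubly bonded to C9. C8 is doubly bonded to C1 and bears one hydrogen. The other partner is the same every time, `[O:5]=[CH:6]CC(F)F`: C6 is the carbonyl carbon, O5 is its oxygen, and C6 also bears a methylene carbon leading to a carbon with two fluorines.

What has to change? Two bonds form, C8-C6 and C3-O5, and the reacting atoms C3, C9, C1, C8, C6 and O5 make up a ring of six atoms. In the drawn product C1-C9 rises to a double bond, while C8-C1, C9-C3 and C6-O5 each drop to a single bond. C3 ends up bonded to O5, to its varied group, to C9 and to the ring methylene carbon.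

What differs from member to member? The group on C3, the very atom that takes up O5. The four dienes are `CC[C:3]1=[CH:9][CH:1]=[CH:8]C1` for ethyl, `Cl[C:3]1=[CH:9][CH:1]=[CH:8]C1` for chloro, `CO[C:3]1=[CH:9][CH:1]=[CH:8]C1` for methoxy and `C[C:3]1=[CH:9][CH:1]=[CH:8]C1` for methyl. As drawn they fall into three groups by the atom bound to C3: carbon in the ethyl and methyl members, oxygen in the methoxy member, chlorine in the chloro member. C8, the other end of the diene, takes up C6 and bears no varied group.

What might one predict from that alone? The forecaster reasoned that the aldehyde would be the electron-poor partner, and that the barrier would depend on how well the diene could give up electrons. It thought that positive character would collect on C3, and that a group able to support it should help. The forecaster expected that the methoxy group would feed a lone pair into the diene. That should make C8 a stronger nucleophile and steady C3, and the forecaster judged that this member would have the lowest barrier. The forecaster thought that the ethyl and methyl groups would be weak donors that behave alike. It expected that methyl would come slightly below ethyl because the extra carbon of ethyl should encumber the forming carbon-oxygen bond. The chloro group was thought to withdraw electron density inductively, and it would make C8 a poorer nucleophile and leave C3 worse off. The forecaster judged that the chloro member would have the highest barrier.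

Those are claims, and they need numbers. In what comes now, the setting, unless another is named: electronic energy, ωB97M-V/def2-TZVP//B3LYP-D3(BJ)/def2-SVP, the gas phase, with a barrier measured from the separated molecules. How high are the four climbs, then? The blind forecast that the barriers would rise in the order the methoxy member, the methyl member, the ethyl member and the chloro member holds as far as the calculation tells them apart: in rising order of the barrier in electronic energy above the separated molecules at ωB97M-V/def2-TZVP//B3LYP-D3(BJ)/def2-SVP in the gas phase: the methoxy member, 11.3 kcal/mol; the methyl member, 14.5 kcal/mol, and the ethyl member, 14.8 kcal/mol, about the same; the chloro member, 18.9 kcal/mol. The calculation has a range of 7.6 kcal/mol between the lowest and the highest value of the barrier in electronic energy above the separated molecules at ωB97M-V/def2-TZVP//B3LYP-D3(BJ)/def2-SVP in the gas phase in the series. Beside that figure stands a range of 5.9 kcal/mol between the lowest and the highest value of the barrier in electronic energy above the separated molecules at B3LYP-D3(BJ)/def2-SVP in the gas phase in the series.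

What has to be known next is how the two sides of each reaction compare in energy. In rising order of the reaction energy in electronic energy between the separate, relaxed molecules of the two sides at ωB97M-V/def2-TZVP//B3LYP-D3(BJ)/def2-SVP in the gas phase: the methoxy member, -17.1 kcal/mol, and the ethyl member, -17.0 kcal/mol, and the methyl member, -16.8 kcal/mol, about the same; the chloro member, -14.8 kcal/mol.

That leaves the transition states themselves. Before any charge or bond is weighed, note that bond orders are Wiberg bond orders in the IAO basis and charges are IAO charges, at B3LYP-D3(BJ)/def2-SVP. Where do the forming bonds stand at that point? The optimised structures place C8-C6 measuring 1.93 Å at the transition state of the methoxy member beside C8-C6 measuring 1.90 Å at the transition state of the chloro member. For the two alkyl members the calculation has C8-C6 measuring 1.95 Å at the transition state of the methyl member and C8-C6 measuring 1.97 Å at the transition state of the ethyl member. Does the barrier go along with the C8-C6 distance at the transition state? Among the four members, in two of the three pairs that differ in both, the lower barrier in electronic energy above the separated molecules at ωB97M-V/def2-TZVP//B3LYP-D3(BJ)/def2-SVP in the gas phase goes with the longer C8-C6 distance at the transition state, in the other one with the shorter: the two do not go one way together; in two further pairs the barrier differs though that distance does not.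

The other forming bond is C3-O5. In rising order of the length of C3-O5 at the transition state: the ethyl member, 2.13 Å, and the methyl member, 2.14 Å, and the chloro member, 2.15 Å, about the same; the methoxy member, 2.23 Å. Which of the two bonds has come further in each member? At the transition state of the methoxy member, C3-O5 is less advanced than C8-C6, and the transition state of the methoxy member is early. Turning to the chloro member, at the transition state of the chloro member, C8-C6 is further along than C3-O5, and the transition state of the chloro member is central. The methyl case needs its own check: at the transition state of the methyl member, C8-C6 is further along than C3-O5, and the transition state of the methyl member is central. Ethyl gets the same scrutiny: at the transition state of the ethyl member, C8-C6 is further along than C3-O5, and the transition state of the ethyl member is central.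

A length says nothing on charge. Which atoms deserve a look? O5 is one, the atom that bonds to C3. In rising order of the charge on O5 at the transition state: the methoxy member, -0.54 e; the chloro member, -0.51 e, and the ethyl member, -0.50 e, and the methyl member, -0.50 e, about the same. C3 is the other, the atom that holds the varied group. In rising order of the charge on C3 at the transition state: the chloro member, 0.11 e; the ethyl member, 0.16 e, and the methyl member, 0.16 e, about the same; the methoxy member, 0.33 e. Does the barrier go along with the charge on C3 at the transition state? Among the four members, in every pair that differs in both, the lower barrier in electronic energy above the separated molecules at ωB97M-V/def2-TZVP//B3LYP-D3(BJ)/def2-SVP in the gas phase goes with the more positive charge on C3 at the transition state.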